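Question: which bonds change in the step `CO[C:9](C)=[C:7]=O.COC(=O)OC[CH:2]=[O:3]>>COC(=O)OC[C@@H:2]1[C@@:9](C)(OC)[C:7](=O)[O:3]1`, and how high is its barrier?

Two bonds have to be made: C9-C2 forms and C7-O3 forms. None has to be broken outright: C9-C7 drops to a single bond, and C2-O3 drops to a single bond. The left-hand partner is a ketene. C7 stands between two double bonds, one to C9 and one to the ketene oxygen, and C9 carries a methyl group and a methoxy group. The right-hand partner is an aldehyde. C2 bears one hydrogen, a double bond to O3 and a methylene group, and that methylene group leads through an oxygen to a methyl carbonate. Each new bond joins an atom of the ketene to an atom of the aldehyde: carbon to carbon at C9-C2, carbon to oxygen at C7-O3.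

Now take each atom into the product. C9 ends with four single bonds: to its methyl group, to its methoxy group, to C7 and to C2. C7 is now the carbonyl carbon of a cyclic ester: it keeps its double bond to the ketene oxygen and has single bonds to C9 and O3. C2 ends with its hydrogen, its methylene group, C9 and O3, and O3 has single bonds to C2 and C7. The atoms C2, C9, C7 and O3 close a four-membered ring, and the product is a beta-lactone. C2 and C9 are stereocentres in the product as drawn. The methoxy group, the methyl group on C9 and the methyl carbonate chain pass unchanged into the product, and no atom leaves: the product holds every atom of the two partners.

No structure was relaxed in a solvent: each number there rests on single points at the gas-phase geometries and is set against the gas phase; energies are electronic, at B3LYP-D3(BJ)/def2-SVP, the barrier counted from the complex of the two partners; 0.5 kcal/mol or less counts as about the same. For the addition of the ketene to the aldehyde the calculation gives a barrier of 18.7 kcal/mol in the gas phase. In acetonitrile the conductor-like model raises the barrier by 0.3 kcal/mol and SMD raises it by 0.9 kcal/mol: the first counts as about the same as in the gas phase. In toluene the conductor-like model raises the barrier by 0.2 kcal/mol and SMD raises it by 0.7 kcal/mol: the first counts as about the same as in the gas phase. In the conductor-like model the barrier comes out about the same in acetonitrile and in toluene: 0.1 kcal/mol apart. Charges are IAO charges. The labelled atoms are C9 and C7 of the ketene and C2 and O3 of the aldehyde, and at them C9-C2 forms, C7-O3 forms, C9-C7 drops to a single bond and C2-O3 drops to a single bond. At the transition state the labelled atoms bear 0.14 e more charge, signs aside, than at the reactant end of the path. Take 100 steps computed alike whose labelled atoms bear over 0.10 e more charge, signs aside, at the transition state: acetonitrile in the conductor-like model lowers the barrier in 64 of them, leaves it about the same in 20 and raises it in 16; this step is among the 20 with about the same barrier; in SMD acetonitrile raises this step's barrier.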